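Which bonds have to be made and broken in `C[N+:1](C)([O-:3])[CH2:2][C:9]#[C:6]c1ccc(F)cc1>>C[N:1](C)[O:3][C:6](c1ccc(F)cc1)=[C:9]=[CH2:2]`?

The step drawn here, read from left to right, is a [2,3] shift of propargylamine N-oxides to O-allenyl hydroxylamines.

Reading the labels across the arrow, C6-O3 forms and C2-N1 breaks. These are the one new bond and the one lost bond of the drawing.

What is the molecule on the left? It is neutral overall and carries two formal charges, plus on N1 and minus on O3. N1 bears two methyl groups, O3 and the methylene carbon C2. C2 is joined to C9, and C9 is joined to C6 by a triple bond. C6 carries a para-fluorophenyl ring.

What is the molecule on the right? It carries no formal charges. N1 bears two methyl groups and O3, and O3 links N1 to C6. C6 carries the para-fluorophenyl ring and is double-bonded to C9, and C9 is double-bonded to C2. The three carbons C6, C9 and C2 form an allene.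

How is the carbon chain drawn on each side? C6-C9 is drawn triple on the left and double on the right. C9-C2 is drawn single on the left and double on the right.

What sits at the reacting atoms on the right? C6 has O3, C9 and the ring as its partners. C2 is a methylene end, with two hydrogens and C9.

Both levels are run on one set of geometries, from B3LYP-D3(BJ)/def2-SVP; the comparison is of electronic energies in the gas phase; each reaction energy is taken between the reactant and the product, each at its lowest located minimum. From B3LYP/def2-SVP to B3LYP-D3(BJ)/def2-SVP this step's reaction energy goes from -19.7 kcal/mol to -19.2 kcal/mol; that is a shift of +0.5 kcal/mol. In this class, with 36 steps counted, the median shift is +2.6 kcal/mol and eight of ten fall between +0.5 kcal/mol and +3.1 kcal/mol; this step is among those counted and lies at the lower end of that span. With a further step of this class in hand, add 2.6 kcal/mol to the value at B3LYP/def2-SVP, and the result estimates that step's reaction energy at B3LYP-D3(BJ)/def2-SVP, give or take 2.1 kcal/mol (how far that span reaches from its median); it is the shift's spread that the margin measures: how near either level comes to the true value is another matter; 2.1 kcal/mol of margin on a median of 2.6 kcal/mol is more than half: what carries to a further step is the direction of the shift more than its size. Applied to this step, the rule turns -19.7 kcal/mol into -17.1 kcal/mol (plus 2.6 kcal/mol), against -19.2 kcal/mol at B3LYP-D3(BJ)/def2-SVP; the difference, 2.1 kcal/mol, is inside the margin; the rule aside, only 0.5 kcal/mol separates the value at B3LYP/def2-SVP from the value at B3LYP-D3(BJ)/def2-SVP: the estimate lies further off than that. For steps of this kind the more reliable ωB97M-V/def2-TZVP puts the reaction energy about 6 kcal/mol higher than B3LYP-D3(BJ)/def2-SVP does, which would make it about -13 kcal/mol for this step.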